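How do I read `CS[C:7]([O:1][CH2:2][C:5](C#N)=[CH2:3])=[S:4]>>CS[C:7](=[O:1])[S:4][CH2:3][C:5](C#N)=[CH2:2]`, and how far does its barrier depend on the calculation behind it?

The bond S4-C3 has to be made and the bond O1-C2 has to be broken. The step drawn here, read from left to right, is a concerted [3,3] rearrangement of an O-allylic thiono compound to the S-allylic thiolo compound.

Take the reactant, `[CH2:3]=[C:5](C#N)[CH2:2][O:1][C:7](=[S:4])SC`. The carbon C7 has three neighbours: S4 through a double bond, O1 through a single bond, and the sulfur of a methylthio group. O1 is also bonded to the methylene carbon C2, C2 is bonded to C5, and C5 carries the cyano group and a double bond to the terminal methylene carbon C3. Read along that path, S4, C7, O1, C2, C5 and C3 make an open chain with S4 and C3 at its two ends. At the saddle point these six reacting atoms form a ring, lying roughly as in the chair form of cyclohexane. In the product, `[CH2:2]=[C:5](C#N)[CH2:3][S:4][C:7](=[O:1])SC`, C3 is a methylene carbon bonded to S4 and C2 is the terminal methylene carbon: C7-O1 rises to a double bond, S4-C7 drops to a single bond, C2-C5 rises to a double bond, and C5-C3 drops to a single bond.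

Both barriers are electronic energies in the gas phase, counted from the reactant at its lowest located minimum, on geometries from B3LYP-D3(BJ)/def2-SVP. The barrier of this step: 26.5 kcal/mol at B3LYP-D3(BJ)/def2-SVP; 24.8 kcal/mol at B3LYP-D3(BJ)/def2-TZVP; the move, -1.7 kcal/mol. Of its class 201 steps are computed alike: for them that move has a median of -1.4 kcal/mol, and eight of ten lie between -2.1 kcal/mol and -0.8 kcal/mol: this step lies inside that span. For a next step of this class computed alike, add the class's median to its barrier at B3LYP-D3(BJ)/def2-SVP and allow 0.7 kcal/mol either way for the barrier at B3LYP-D3(BJ)/def2-TZVP: of the steps counted, eight of ten or more bear that out. Left as it stands, this step's 26.5 kcal/mol at B3LYP-D3(BJ)/def2-SVP lies 1.7 kcal/mol from its barrier at B3LYP-D3(BJ)/def2-TZVP; once the median is added the distance is 0.3 kcal/mol (the sum: 25.1 kcal/mol): within the allowance. This step is itself among the 201 steps counted.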